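Look at what stands on and next to the reacting atoms in this reaction, reading from left to right: `C[CH:8]=[N+:4]=[N-:7].CC(=O)C1=CC(=O)[CH:9]=[CH:3]C1=O>>CC(=O)C1=CC(=O)[C@H:9]2[N:7]=[N:4][C@@H:8](C)[C@H:3]2C1=O`. The step drawn here, read from left to right, is a 1,3-dipolar cycloaddition of a diazo compound to an alkene.

What is each molecule? One partner is diazoethane: C8 carries a methyl group and one hydrogen and is double-bonded to N4, and N4 is double-bonded to the terminal N7, with a formal plus charge on N4 and a formal minus charge on N7. The other partner is a quinone bearing an acetyl group: a six-membered ring with two ring carbonyl groups and two ring double bonds, one of which carries the acetyl group at one end. The other ring double bond joins C3 and C9. Each of these two carbons carries one hydrogen and is bonded to a ring carbonyl carbon. Which carbonyl stands where? The one beside C3 is bonded to the ring carbon bearing the acetyl group, and the one beside C9 is bonded to a ring carbon that holds a hydrogen.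

What is new on the product side? C8-C3 forms, and N7-C9 forms. You can see that C8-N4 drops to a single bond, and C3-C9 drops to a single bond. And the product itself? It is a neutral molecule with a five-membered ring, containing a nitrogen-nitrogen double bond, fused to the six-membered ring. C3, C8 and C9 each bear four different groups, and the drawing gives a defined configuration at each of them.

The energies are electronic, in the gas phase; both levels are run on one set of geometries, from B3LYP-D3(BJ)/def2-SVP; each reaction energy is taken between the separate, relaxed molecules of the two sides. This step's reaction energy reads -27.5 kcal/mol at B3LYP-D3(BJ)/def2-SVP and -23.5 kcal/mol at B3LYP-D3(BJ)/def2-TZVP, a shift of +4.0 kcal/mol. In this class, with 719 steps counted, the median shift is +4.7 kcal/mol, with eight of ten between +3.8 kcal/mol and +6.3 kcal/mol; among those counted, this step lies inside that span. As to a further step of the class, the class's rule gives its reaction energy at B3LYP-D3(BJ)/def2-TZVP as the one at B3LYP-D3(BJ)/def2-SVP plus 4.7 kcal/mol, allowing 1.6 kcal/mol, as far as that span reaches from the median; what the margin covers is the shift's spread among the counted steps, not the error of either level. Applied to this step, the rule turns -27.5 kcal/mol into -22.8 kcal/mol (plus 4.7 kcal/mol), where B3LYP-D3(BJ)/def2-TZVP gives -23.5 kcal/mol, a gap of 0.7 kcal/mol, inside the margin. This step's reaction energy is better taken from ωB97M-V/def2-TZVP, which on the same geometries gives -34.6 kcal/mol.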